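`C[B:8](C)[CH2:4][C:9](c1ccncc1)=[O:3]`

Notes on a boron shift. Start with the drawing. A dimethylboryl group sits on C4, a methylene carbon. C4 is bonded to the carbonyl carbon C9, and C9 carries O3 as a double bond along with a six-membered pyridine ring joined through the carbon opposite its nitrogen. Boron B8 has three carbon neighbours in the reactant and no bond to oxygen.

The step: `C[B:8](C)[CH2:4][C:9](c1ccncc1)=[O:3]>>C[B:8](C)[O:3][C:9](c1ccncc1)=[CH2:4]`.

The step drawn here, read from left to right, is a 1,3-shift of boron from carbon to oxygen in an alpha-boryl ketone.

From the drawn structures, B8-C4 breaks and B8-O3 forms, C9-O3 drops to a single bond and C4-C9 rises to a double bond.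

The forecaster reasoned that B8 should be electron poor, with an empty orbital ready to accept a lone pair from O3. It reasoned that the pyridyl ring should make O3 slightly less basic and should also stabilise enolate character developing at C4. The forecaster expected the transition state to be easy to reach. For the overall energy, the forecaster reasoned that the new boron-oxygen bond should be much stronger than the boron-carbon bond it replaces. It expected the exchange of carbon-oxygen and carbon-carbon bond orders to be roughly neutral or slightly uphill on its own. The forecaster thought that the boron-oxygen bond should dominate, and it expected conjugation with the pyridyl ring to help further.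

Conventions first: barriers are counted from the reactant at its lowest located minimum; unless something else is named they are given in electronic energy, in the gas phase, at ωB97M-V/def2-TZVP//B3LYP-D3(BJ)/def2-SVP.

Start with the bare electronic energy, where the calculation gives a barrier in electronic energy above the reactant at its lowest located minimum at ωB97M-V/def2-TZVP//B3LYP-D3(BJ)/def2-SVP in the gas phase that comes to 9.4 kcal/mol.

The blind forecast of 12.0 kcal/mol for the barrier in electronic energy above the reactant at its lowest located minimum at ωB97M-V/def2-TZVP//B3LYP-D3(BJ)/def2-SVP in the gas phase was 2.6 kcal/mol too high.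

Adding zero-point energy gives a barrier in electronic energy with zero-point energy above the reactant at its lowest located minimum at ωB97M-V/def2-TZVP//B3LYP-D3(BJ)/def2-SVP in the gas phase that comes to 9.3 kcal/mol. Enthalpy comes next, with a barrier in enthalpy above the reactant at its lowest located minimum at ωB97M-V/def2-TZVP//B3LYP-D3(BJ)/def2-SVP in the gas phase that comes to 8.5 kcal/mol. The next entry is a barrier in free energy (harmonic, 1 atm) above the reactant at its lowest located minimum at ωB97M-V/def2-TZVP//B3LYP-D3(BJ)/def2-SVP in the gas phase that comes to 13.4 kcal/mol. Changing the treatment of the low modes gives a barrier in free energy (low modes after Grimme, 1 atm) above the reactant at its lowest located minimum at ωB97M-V/def2-TZVP//B3LYP-D3(BJ)/def2-SVP in the gas phase that comes to 11.3 kcal/mol.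

The molar standard state of a free energy refers to dissolved species at unit concentration, in place of a gas at unit pressure.

On that footing the harmonic treatment gives a barrier in free energy (harmonic, 1 M) above the reactant at its lowest located minimum at ωB97M-V/def2-TZVP//B3LYP-D3(BJ)/def2-SVP in the gas phase that comes to 13.4 kcal/mol. The low-mode treatment gives a barrier in free energy (low modes after Grimme, 1 M) above the reactant at its lowest located minimum at ωB97M-V/def2-TZVP//B3LYP-D3(BJ)/def2-SVP in the gas phase that comes to 11.3 kcal/mol.

Now the level of theory. On the geometries optimised at B3LYP-D3(BJ)/def2-SVP, the saddle point's and those of the minima on both sides, the barrier in electronic energy above the reactant at its lowest located minimum in the gas phase comes to 10.1 kcal/mol at B3LYP-D3(BJ)/def2-SVP, 9.4 kcal/mol at B3LYP/6-31G(d), 8.0 kcal/mol at M06-2X/6-31G(d), 13.3 kcal/mol at ωB97X-D/6-311+G(d,p) and 9.4 kcal/mol at ωB97M-V/def2-TZVP.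

Each other level can be set against the geometry's own. First, going from B3LYP-D3(BJ)/def2-SVP to B3LYP/6-31G(d)//B3LYP-D3(BJ)/def2-SVP, in electronic energy in the gas phase, moves the barrier, counted from the reactant at its lowest located minimum, by 0.7 kcal/mol, which counts as about the same. Second, going from B3LYP-D3(BJ)/def2-SVP to M06-2X/6-31G(d)//B3LYP-D3(BJ)/def2-SVP, in electronic energy in the gas phase, lowers the barrier, counted from the reactant at its lowest located minimum, by 2.1 kcal/mol. Third, going from B3LYP-D3(BJ)/def2-SVP to ωB97X-D/6-311+G(d,p)//B3LYP-D3(BJ)/def2-SVP, in electronic energy in the gas phase, raises the barrier, counted from the reactant at its lowest located minimum, by 3.2 kcal/mol.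

Last question: where does the step lead?

The path ends with a reaction energy of -18.6 kcal/mol in electronic energy between the minima at the two ends of the path at ωB97M-V/def2-TZVP//B3LYP-D3(BJ)/def2-SVP in the gas phase. The geometry's own level has a reaction energy of -19.4 kcal/mol in electronic energy between the minima at the two ends of the path at B3LYP-D3(BJ)/def2-SVP in the gas phase. The step also shows a reaction energy of -16.9 kcal/mol in electronic energy between the separate, relaxed molecules of the two sides at ωB97M-V/def2-TZVP//B3LYP-D3(BJ)/def2-SVP in the gas phase.

On this final figure, the blind forecast of -22.0 kcal/mol for the reaction energy in electronic energy between the separate, relaxed molecules of the two sides at ωB97M-V/def2-TZVP//B3LYP-D3(BJ)/def2-SVP in the gas phase was 5.1 kcal/mol too low.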